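The bonds to watch in `CC[C:5]#[CH:1].C[B:9](C)[Cl:6]>>CC/[C:5](=[CH:1]/[B:9](C)C)[Cl:6]` are C1-B9 and C5-Cl6, which form, and B9-Cl6, which breaks. Read the drawing with me. On the left, C1 and C5 are the two carbons of the triple bond, C1 carrying its hydrogen and C5 carrying the ethyl group, while B9 holds two methyl groups and Cl6. On the right, C1-C5 is drawn as a double bond, B9 is bonded to C1 and Cl6 is bonded to C5. The step drawn here, read from left to right, is a haloboration of an alkyne, boron and the halogen adding to one side over four centres.

So what do you want to know? How high is the pass between these two ends, and what exactly do you mean when you say the barrier? Which kind of energy do you quote, and from which starting point do you count? One saddle point carries several numbers, and all of them are correct.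

The setting, unless another is named: electronic energy, ωB97M-V/def2-TZVP//B3LYP-D3(BJ)/def2-SVP, the gas phase, with a barrier measured from the separated molecules. Here the calculation finds a 14.9 kcal/mol barrier at ωB97M-V/def2-TZVP//B3LYP-D3(BJ)/def2-SVP in the gas phase, in electronic energy, above the separated molecules.

What comes next on the way from bare electronic energy? Zero-point energy is the vibrational energy that every molecule keeps even in its lowest quantum state. With that term included, the saddle point stands at a 16.0 kcal/mol barrier at ωB97M-V/def2-TZVP//B3LYP-D3(BJ)/def2-SVP in the gas phase, in electronic energy with zero-point energy, above the separated molecules. Now take enthalpy: the step shows a 15.2 kcal/mol barrier at ωB97M-V/def2-TZVP//B3LYP-D3(BJ)/def2-SVP in the gas phase, in enthalpy, above the separated molecules. And free energy? There the saddle point stands at a 28.6 kcal/mol barrier at ωB97M-V/def2-TZVP//B3LYP-D3(BJ)/def2-SVP in the gas phase, in free energy (harmonic, 1 atm), above the separated molecules. What about the treatment of low modes? Treated after Grimme, they give a 28.8 kcal/mol barrier at ωB97M-V/def2-TZVP//B3LYP-D3(BJ)/def2-SVP in the gas phase, in free energy (low modes after Grimme, 1 atm), above the separated molecules. And the standard state? Pass to the other standard state and you read a 26.7 kcal/mol barrier at ωB97M-V/def2-TZVP//B3LYP-D3(BJ)/def2-SVP in the gas phase, in free energy (harmonic, 1 M), above the separated molecules. With the Grimme treatment once more, that standard state gives a 26.9 kcal/mol barrier at ωB97M-V/def2-TZVP//B3LYP-D3(BJ)/def2-SVP in the gas phase, in free energy (low modes after Grimme, 1 M), above the separated molecules.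

Now the starting point. Every number so far counts from the separated molecules. Two partners can also form a complex, and that minimum at the reactant end is a starting point of its own. Counted from there, the step has an 18.8 kcal/mol barrier at ωB97M-V/def2-TZVP//B3LYP-D3(BJ)/def2-SVP in the gas phase, in electronic energy, above the complex of the two partners. What do you get for free energy from that zero? You get a 24.2 kcal/mol barrier at ωB97M-V/def2-TZVP//B3LYP-D3(BJ)/def2-SVP in the gas phase, in free energy (harmonic, 1 atm), above the complex of the two partners. With the low modes after Grimme, the same zero shows a 22.0 kcal/mol barrier at ωB97M-V/def2-TZVP//B3LYP-D3(BJ)/def2-SVP in the gas phase, in free energy (low modes after Grimme, 1 atm), above the complex of the two partners.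

Where does the step lead? The step has a reaction energy of -8.6 kcal/mol at ωB97M-V/def2-TZVP//B3LYP-D3(BJ)/def2-SVP in the gas phase, in electronic energy, between the minima at the two ends of the path. The geometry level gives a reaction energy of -10.9 kcal/mol at B3LYP-D3(BJ)/def2-SVP in the gas phase, in electronic energy, between the minima at the two ends of the path.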